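`[NH:3]([C@@:2]1([c:9]2cccc[cH:7]2)[CH2:6][CH2:4][CH2:10][N:8]([CH2:1]c2ccccc2)[CH2:5]1)C(=O)c1c(cc(C(F)(F)F)cc1C(F)(F)F)OC`

Look first at what hangs on the ring: C2 carries the amide nitrogen N3 and the phenyl ring at C9, and N8 carries a benzyl group through C1. Beyond N3, the carbonyl leads to a benzene ring bearing a methoxy group and a pair of trifluoromethyl groups. You asked how this ring moves, and here is the whole molecule: `[NH:3]([C@@:2]1([c:9]2cccc[cH:7]2)[CH2:6][CH2:4][CH2:10][N:8]([CH2:1]c2ccccc2)[CH2:5]1)C(=O)c1c(cc(C(F)(F)F)cc1C(F)(F)F)OC`

The moving part is the ring C2-C5-N8-C10-C4-C6. What happens here is a piperidine ring moving out of its chair. N3 on C2 is axial, C9 on C2 is equatorial and C1 on N8 is equatorial in the starting chair. The energies and structures rest on OrbMol v2 (a neural network potential). Before any energy was computed, a forecaster read the drawing alone.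

The forecaster began from the plain picture of a saturated ring with a nitrogen in it, where leaving the chair passed through a region of eclipsed bonds and the twist-boat lay a moderate distance above the chair. It reasoned that N8 softened the torsions a little, its bonds carrying fewer eclipsing partners than a methylene, while the benzyl group stayed roughly equatorial throughout. At the crowded centre C2, it judged that the axial amide met a syn-axial contact with a hydrogen on C4, which raised the chair and shrank both numbers, and that geminal crowding favoured the widened angles of twisted forms. Against this it set a weak contact between the amide hydrogen and the axial lone pair of N8, which stabilised the start and which the twist partly distorted. The large benzamide, it thought, lay outside the ring and mostly followed along, perhaps keeping some dispersion contact with the phenyl ring. It concluded that these effects nearly cancelled, leaving a small net lowering from the relief of axial strain and a barrier slightly below the parent value.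

Now turn to the calculation. The two minima are a chair and a twist-boat. Watch the phenyl ring on the drawing as you follow the path. C2-C9 turns as well on the way. Next check the nitrogen, which holds C5, C10 and C1. In the chair the angle sum at N8 is about 340°, at the transition state 338°, in the twist-boat about 340°. Barriers count from the starting form, as gas-phase electronic energy. Leaving the chair costs a 9.3 kcal/mol barrier. The path was followed from one starting conformer. The guess of 9.5 kcal/mol for the barrier came out 0.2 kcal/mol too high. Counted from the start, the final form is 4.9 kcal/mol higher. On the end minus the start the forecaster offered 5.0 kcal/mol, which is 0.1 kcal/mol too high. The twist-boat then faces a return barrier of 4.4 kcal/mol. The potential approximates ωB97M-V/def2-TZVPD. Keep one caution in mind when you read the drawing: a chair with an axial group need not be the lower of the ring's two chairs. The inverted chair lies beyond this step and was left out.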